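Which bonds change in `C[C@H:2]1[O:9][C:4](=O)[CH2:6][CH:1]=[C:8]1F>>C/[CH:2]=[C:8](\F)[CH:1]=[CH2:6].O=[C:4]=[O:9]`, and how large is the barrier for it?

Two bonds have to break, C6-C4 and C2-O9, and no pair of atoms that starts unbonded ends up bonded. As drawn, from left to right, this step is a retro-hetero-Diels-Alder loss of carbon dioxide from a 3,6-dihydro-2-pyranone to a diene.

Start with the reactant, a six-membered ring of five carbons and one oxygen. Walk round it from the ring oxygen: O9 is joined to the carbonyl carbon C4, C4 to the methylene carbon C6, and C6 to C1. C1 is joined to C8 by the one carbon-carbon double bond of the ring, and C8 is joined to C2, which closes the ring back onto O9. O9 and C4 belong to the ester group, and C4 also carries a doubly bonded oxygen outside the ring. C2 bears a methyl group and one hydrogen and is a stereocentre as drawn. C8 bears a fluorine, and C1 bears one hydrogen.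

Now the changes. C6-C4 breaks, which detaches the carbonyl carbon from the carbon chain. C2-O9 breaks, which detaches the ring oxygen from the carbon with the methyl group. C6-C1 rises to a double bond, C8-C2 rises to a double bond, and C1-C8 drops to a single bond. O9-C4 rises to a double bond.

The ring is gone, and the diene is an open chain of C6, C1, C8 and C2. Its end C6 is now a methylene end, its inner carbon C8 still bears the fluorine, and its carbon C2 still bears the methyl group. The second product is carbon dioxide, in which C4 is doubly bonded to O9 and to the former carbonyl oxygen.

B3LYP-D3(BJ)/def2-SVP for energies, geometries and harmonic frequencies alike, an ideal gas at 298.15 K and 1 atm; in this class one molecule passes through the saddle point, and barriers count from the reactant at its lowest located minimum. From electronic to Gibbs free energy a barrier adds three changes: zero-point energy, thermal enthalpy, and entropy times minus the temperature. A correction of -2.4 kcal/mol leads from 37.8 kcal/mol in electronic energy to 35.4 kcal/mol in free energy. In the 491 reactions counted for this class the median correction is -2.2 kcal/mol, four in five from -2.9 kcal/mol to -1.4 kcal/mol; here it lies inside that range. A margin of 0.8 kcal/mol around the electronic barrier less 2.2 kcal/mol took in at least four in five of these reactions: keep it for a further reaction. What the median correction gives here, 35.6 kcal/mol, misses the computed 35.4 kcal/mol by 0.2 kcal/mol: inside the margin.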